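What did the forecaster think first, on seeing `C[S:1]C.C[CH:3](C)[Br:2]>>C[S+:1](C)[CH:3](C)C.[Br-:2]`? The forecaster pictured S1 attacking C3 from the side opposite Br2.

The step drawn here, read from left to right, is a bimolecular alkylation of a sulfide by an alkyl halide to a sulfonium salt. Partner A is `C[S:1]C`, which bears S1, and partner B is `C[CH:3](C)[Br:2]`, which bears Br2 and C3.

You have the structures and nothing else, so read the drawing for yourself, as you can with no computer at hand. On the left, S1 is joined to two methyl groups and carries no formal charge, and C3 is joined to two methyl groups, one hydrogen and Br2. On the right, S1 is joined to three carbons and carries a formal positive charge, and Br2 stands alone as an anion. So one bond forms, S1-C3, and one bond breaks, C3-Br2.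

How long should those two bonds be at the top of the climb? The forecaster reasoned that sulfur would make a long bond to carbon, so S1-C3 should stand long at the transition state. It thought the bromide a good leaving group, so C3-Br2 should be stretched there too.

How high should the barrier be? The forecaster reasoned that the two methyl groups on C3 would stand in the way of S1 and would raise the barrier.

And what should the transition state look like? The forecaster judged that neutral partners going to an ion pair would make the step endergonic from the complex. It concluded that the transition state would be late.

Now open the calculation and take the items one at a time, in the order the forecaster raised them. Start with the bond that breaks. The calculation opens with C3-Br2 at 2.03 Å at the reactant end of the path, and then comes C3-Br2 at 2.68 Å at the transition state. The forecast of 2.50 Å for C3-Br2 is 0.18 Å shorter than the calculated value.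

What about the new bond? Look at S1-C3 at 1.86 Å at the product end of the path for scale, and then at S1-C3 at 2.69 Å at the transition state. The forecast of 2.45 Å for S1-C3 is 0.24 Å shorter than the calculated value.

How high is the climb to that structure? What follows is free energy (harmonic, 1 atm) at ωB97M-V/def2-TZVP on geometries from B3LYP-D3(BJ)/ma-def2-SVP (with p functions on hydrogen) in a conductor-like polarizable continuum model of acetonitrile wherever nothing else is named, with each barrier counted from the complex of the two partners; the geometries were optimised in that medium too. The calculation arrives at a 22.0 kcal/mol barrier in free energy (harmonic, 1 atm) above the complex of the two partners at ωB97M-V/def2-TZVP//B3LYP-D3(BJ)/ma-def2-SVP (with p functions on hydrogen) in a conductor-like polarizable continuum model of acetonitrile. The blind forecast of 25.0 kcal/mol for the barrier in free energy (harmonic, 1 atm) above the complex of the two partners at ωB97M-V/def2-TZVP//B3LYP-D3(BJ)/ma-def2-SVP (with p functions on hydrogen) in a conductor-like polarizable continuum model of acetonitrile lies 3.0 kcal/mol over the calculated value.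

Where has the charge gone by then? Charges are IAO charges and bond orders are Wiberg bond orders in the IAO basis, at B3LYP-D3(BJ)/ma-def2-SVP (with p functions on hydrogen). The bromine end shows Br2 with a charge of -0.19 e at the reactant end of the path and Br2 with a charge of -0.71 e at the transition state. The carbon between the two bonds shows C3 with a charge of -0.06 e at the reactant end of the path and C3 with a charge of 0.10 e at the transition state. The sulfur side shows S1 with a charge of 0.04 e at the reactant end of the path and S1 with a charge of 0.21 e at the transition state. Partner by partner, partner A has given up 0.22 e of charge at the transition state, and partner B has taken up 0.22 e of charge at the transition state.

And how far have the bonds come? The optimised structure has a bond order of 0.27 for S1-C3 at the transition state and a bond order of 0.36 for C3-Br2. S1-C3 has covered 30% of the way to its product bond order, and C3-Br2 has covered 61% of the way to its product bond order. On average the two forming and breaking bonds stand at 45% of their change in bond order. At the transition state, S1-C3 is less advanced than C3-Br2, with a synchronicity of 0.66 at the transition state. Along the path the bonds change in one stage.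

So where on the path does the transition state stand? The blind forecast that the transition state would be late does not hold: the saddle point is central.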